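A: The groups beside the amide nitrogen come first. In `C1[NH:7][C@H:4](CC1)[C:1](=[O:8])[N:6]1[C@:3]2(C(N3[C@@H](C2)SC[C@@H]3C(=O)N)=[O:2])CC[CH2:5]1`, compound P, N6 lies in a saturated five-membered ring; on one flank stands C3, a spiro carbon with no hydrogen that also holds the lactam carbonyl bearing O2, and on the other stands C5, a methylene.

B: In `[c:10]1(onc(-c2cccc(c2)F)n1)[C@@H:13]1[N:9]([C:11]([c:14]2cc(F)ccc2)=[O:15])[CH2:12]CCC1`, compound Q, N9 lies in a saturated six-membered ring; on one flank stands C13, which bears one hydrogen and an oxadiazole ring through C13-C10, and on the other stands C12, a methylene.

A: Each shows a turn around the bond from carbon to nitrogen in a tertiary amide.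

B: The pattern at the nitrogen is shared: one ring methylene, one substituted ring carbon, and a carbonyl carbon that carries a ring of its own.

A: The origin of energies and geometries is OrbMol v2, a neural network potential.

B: The carbonyl side is where they part. C1 holds C4, a carbon of a second pyrrolidine whose nitrogen bears H7, while C11 holds C14, a carbon of a fluorophenyl ring.

A: The oxadiazole of compound Q carries a second fluorophenyl ring, and that molecule holds no hydrogen on nitrogen. Compound P ends in a thiazolidine ring fused to the lactam, with a primary amide far from the axis.

B: Follow compound P over the top. The side of O8 of compound P is held by C3 at the outset and by C5 at the finish. The group joined through C1-C4 of compound P turns as well.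

A: And the axis itself? C1-N6 of compound P is 1.36 Å at the outset, 1.44 Å at the top and 1.38 Å at the finish.

B: H7 has two neighbours to watch, N6 and O2. The contact H7···N6 of compound P is 2.7 Å at the outset, 2.3 Å at the top and 2.9 Å at the finish. The contact H7···O2 of compound P reads 3.0 Å at the top, against 2.9 Å at the outset and 2.1 Å at the finish.

A: Over to the other drawing. C13 and C12 of compound Q trade places: C13 is on the side of O15 at the outset, C12 at the finish. The group joined through C11-C14 of compound Q turns as well. A turn about C13-C10 of compound Q comes with the motion.

B: C11-N9 of compound Q reads 1.44 Å at the top, against 1.37 Å at the outset and 1.38 Å at the finish.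

A: Which drawing carries the taller barrier? The measure is gas-phase electronic energy, from the first minimum.

B: The computation finds an 18.5 kcal/mol barrier for compound P and a saddle point 13.4 kcal/mol above the start for compound Q. A single starting conformer stands behind each barrier.

A: The step of compound P ends 11.2 kcal/mol above its start, and the step of compound Q ends 2.2 kcal/mol above its start.

B: Compound P has the higher barrier, 5.1 kcal/mol above that of compound Q.

A: Compound P brings a spiro carbon, a five-membered ring and H7 to its amide; compound Q brings a six-membered ring, an oxadiazole and a fluorophenyl ring.

B: These are different molecules, so a gap in barrier need not come from the axis alone.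

A: The pyrrolidine that bears H7, the oxadiazole and the fluorophenyl ring each hang on a single bond of their own.

B: A single transition state was located per molecule, and more may exist.

A: All the energies and distances above come from that one calculation. OrbMol v2 approximates ωB97M-V/def2-TZVPD.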